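A: Start with the groups next to the metal. `[Pd:4]([Cl:6])(<-[P:3](c1c(-c2ccccc2)cccc1)(C(C)(C)C)C(C)(C)C)[C@H:5]([CH2:1]c1ncn(-c2ccc(Cl)cc2)c1-c1c(F)cc(C)cc1F)C(OC)=O>>[PdH:4]<-1(<-[CH:5](C(=O)OC)=[CH:1]1c1ncn(-c2ccc(Cl)cc2)c1-c1c(F)cc(C)cc1F)(<-[P:3](c1c(cccc1)-c1ccccc1)(C(C)(C)C)C(C)(C)C)[Cl:6]`

B: The ligands of Pd4 at the start include a biphenylyl di-tert-butylphosphine and chloride. C5 also sits on Pd4 and carries an ester, while C1 carries an imidazole ring with a chlorophenyl group on one nitrogen and a difluorinated methylphenyl group on the neighbouring carbon.

A: Energies and geometries come from the neural network potential OrbMol v2. An arrow shows a ligand atom that lends electrons to the metal, and arrows from neighbouring carbons stand together for one side-on hold. In the drawing Pd4-H1 forms while C1-H1 breaks; C1 joins Pd4 as part of the bound alkene.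

B: What happens here is the loss of a beta hydrogen from a palladium alkyl to the metal. Though it is not drawn, at the start H1 and C1 are already held by Pd4, an agostic contact.

A: The forecaster saw the kind of step, the drawing and a short note on the start, and no number.

B: The forecaster reasoned that the start already lay far along the path, with H1 and C1 touching Pd4 in a neutral palladium alkyl, and that the stretched C1-H1 bond sat opposite chloride, leaving only a begun transfer to complete with no ligand lost and no rotation. It took the bulky phosphine to keep the centre unsaturated and to hold the contact in a tight pocket, while chloride, a weak donor in the opposite site, let H1 attach firmly to Pd4. Those points led it to a small barrier. Against them it weighed the ester on C5, which strengthens the metal-carbon bond that has to relax towards a side-on hold, and the electron-poor alkene, a modest donor though a good acceptor of back-donation. It allowed the heteroaryl group on C1 some help through conjugation, limited if the crowded fluorinated aryl neighbour twisted, and it counted a strongly stabilised agostic start as a further addition to the barrier. It placed the saddle point late, with Pd4-H1 almost formed, only slightly longer than the finished bond, and with C1-H1 well broken.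

A: OrbMol v2 was fitted to ωB97M-V/def2-TZVPD; a small network trained at that level on similar steps corrected the electronic energies. At the start C5 stands across Pd4 from P3, at the end the former H1 from Cl6; forms with the ligands rearranged were not computed. What do the energies say?

B: Barriers count from the starting form, in gas-phase electronic energy. The step needs a climb of 2.3 kcal/mol to the saddle point. The path started from a single initial conformer.

A: How did the forecast of the barrier fare?

B: The guess for the barrier, 6.5 kcal/mol, was 4.2 kcal/mol too high. End minus start comes to -0.8 kcal/mol, and the two count as level. One barrier of the step, forward or back, is near the error of the method. The electronic energies contain no zero-point energy, while a hydrogen moves in this step.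

A: How far has C1-H1 gone at the transition state?

B: C1-H1 goes from 1.23 Å at the outset to 1.65 Å at the top. The guess for C1-H1 at the saddle point, 1.50 Å, ended up 0.15 Å too short.

A: And the new bond to the metal?

B: Pd4-H1 is 1.54 Å at the top and 1.50 Å at the finish. On Pd4-H1 at the saddle the forecaster named 1.60 Å, which is 0.06 Å too long.

A: What do the carbons on Pd4 do meanwhile?

B: At the outset Pd4-C1 is 2.29 Å, at the top 2.25 Å. At the outset Pd4-C5 is 2.04 Å, at the top 2.15 Å, at the finish 2.33 Å. C5-C1 moves from 1.47 Å at the outset to 1.41 Å at the top and to 1.36 Å at the finish.

A: And the ligands that stay on Pd4 throughout?

B: Pd4-P3 comes to 2.36 Å at the top, against 2.42 Å at the outset and 2.29 Å at the finish. Pd4-Cl6 stands at 2.40 Å at the top, against 2.34 Å at the outset and 2.44 Å at the finish. The angle C5-Pd4-Cl6 goes from 93° at the outset to 91° at the top and to 85° at the finish.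

A: What does the alkene look like in the finished form?

B: At the end the two groups on the bound alkene stand on opposite sides of the double bond.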